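Cyclopropyl member: `C[C:3](C)=[N+:9](C1CC1)[BH3-:6]>>C[CH:3](C)[N:9](C1CC1)[BH2:6]`. 2-furyl member: `C[C:3](C)=[N+:9](c1ccco1)[BH3-:6]>>C[CH:3](C)[N:9](c1ccco1)[BH2:6]`. The two reactions shown share their class: either one, taken from left to right as drawn, is a hydride shift from boron to carbon in the Lewis adduct of a borane and an imine.

Same in both members: the named atoms C3, N9, B6 and H6, and the two methyl groups on C3. Left-hand side of each reaction: one molecule with a double bond between C3 and N9. N9 carries the formal plus charge and is also bonded to B6. B6 carries the formal minus charge and three hydrogens, H6 among them. C3 has no hydrogen on this side. Right-hand side of each reaction: one molecule with no formal charges. New on this side is H6-C3. Gone is B6-H6. C3-N9 drops to a single bond. B6 now has two hydrogens, and C3 with its two methyl groups and H6 makes an isopropyl group on N9.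

The one changed group is the other substituent on N9: cyclopropyl in the cyclopropyl member, 2-furyl in the 2-furyl member. The cyclopropyl group is a three-membered carbon ring; the 2-furyl group is a five-membered ring holding one oxygen. On each side, a ring carbon of that group is bonded directly to N9, so the group sits on an atom whose bonds change.

The four reaction energies are electronic energies, computed at B3LYP-D3(BJ)/def2-SVP; lower means further towards the negative; at 1.0 kcal/mol or less apart, two reaction energies are too close to call; for both members the reaction energy is taken between the reactant and the product, each at its lowest located minimum, right-hand side less left-hand side; the same structures, those optimised in the gas phase, are used in both media. The cyclopropyl member's reaction energy in the gas phase amounts to -24.1 kcal/mol, the 2-furyl member's to -26.8 kcal/mol; the difference comes to 2.7 kcal/mol, and the lower value belongs to the 2-furyl member. In a conductor-like polarizable continuum model of acetonitrile the reaction energy of the cyclopropyl member is -16.7 kcal/mol and that of the 2-furyl member -20.7 kcal/mol; the difference comes to 4.0 kcal/mol, and the lower value belongs to the 2-furyl member. Run the 2-furyl member's reaction forwards and the cyclopropyl member's backwards, on paper: the energy of that exchange is the 2-furyl member's reaction energy less the cyclopropyl member's. On going from the gas phase to the conductor-like model of acetonitrile the reaction energy of the cyclopropyl member shifts by +7.4 kcal/mol, the one of the 2-furyl member by +6.1 kcal/mol; the difference reads -2.7 kcal/mol in the gas phase and -4.0 kcal/mol in the conductor-like model of acetonitrile and so changes by 1.3 kcal/mol. Within the class (115 counted pairs from 80 reactions), a reaction energy shifts by 5.5 kcal/mol in the median, a difference by 0.6 kcal/mol (sizes only); eight in ten differences change by 1.0 kcal/mol at most; for the 79 pairs that can be ranked in the gas phase, the ranking in the conductor-like model of acetonitrile is the same in 69, reversed in none and too close to call in 10; this pair was itself counted. For one more pair from the class, the difference in the gas phase serves as the estimate in the conductor-like model of acetonitrile, to within 1.0 kcal/mol eight times out of ten; the lower member stays the lower in 69 of 79 pairs that can be ranked; for a single reaction energy the median shift is 5.5 kcal/mol, two times the difference's 0.6 kcal/mol or more; agreement between the two settings is counted; the accuracy of the continuum model is a separate matter. For this pair the rule is off by 1.3 kcal/mol, a miss outside the 1.0 kcal/mol that covers eight pairs in ten; in the gas phase as in the conductor-like model of acetonitrile, the lower reaction energy belongs to the 2-furyl member.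

How often such an estimate holds was counted on some computed cases of the class; for further cases it may hold less often.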